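I read the drawing before anything else: `COc1cc(OC)c2c(C)c(/[CH:10]=[N:9]/c3ccc(F)cc3)oc2c1Br.O=[C:11]([C@@H]1CCC[N:4]1[C:6]1=[CH:2]CCCC1)[OH:7]>>COc1cc(OC)c2c(C)c([C@H:10]([NH:9]c3ccc(F)cc3)[C@H:2]3CCCC/[C:6]3=[N+:4]3\CCC[C@H]3[C:11](=O)[O-:7])oc2c1Br`. On the left, C10 carries one hydrogen, is double-bonded to N9 and sits on a ring carbon next to a ring oxygen. N9 bears a fluorinated phenyl ring. In the enamine, C2 is a ring carbon with one hydrogen, double-bonded to C6, and C6 bears N4. N4 belongs to a second ring, whose carbon next to N4 carries the acid group with C11, O7 and H7. On the right, C10-C2 forms, N9-H7 forms and H7-O7 breaks. C10-N9 drops to a single bond, C6-C2 drops to a single bond, and N4-C6 rises to a double bond. The product carries a positive charge on N4 and a negative one on O7. The drawing shows an addition of a proline enamine to an imine.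

What do I call the barrier of this one saddle point? How far does the kind of energy move it? From where do I count it?

I fix my terms now: barriers are measured from the separated molecules and given as gas-phase electronic energy, unless said otherwise. Geometries and energies were computed with OrbMol v2, a neural network potential. For this saddle point I write a barrier of 3.0 kcal/mol above the separated molecules, in electronic energy. Only one starting conformer was followed.

I take the kind of energy next. The low-mode treatment after Grimme gives each vibration an entropy between that of a harmonic oscillator and that of a free rotor, the softer the vibration the closer to the rotor, while zero-point energy and enthalpy stay harmonic. The barrier, counted from the separated molecules, rises by 17.9 kcal/mol when free energy (298 K, 1 atm, low modes after Grimme) takes the place of electronic energy. Most of that rise is the price of joining two freely moving molecules into one. I write a barrier of 20.9 kcal/mol above the separated molecules, in free energy for this saddle point.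

Now the count itself. Two partners give me two zeros. I return to electronic energy and write a barrier of 18.5 kcal/mol above the complex of the two partners, in electronic energy. Counted from the complex of the two partners the barrier in electronic energy is 15.5 kcal/mol higher than counted from the separated molecules. In free energy I write a barrier of 19.9 kcal/mol above the complex of the two partners, in free energy.

Where does the step lead? The step has a reaction energy that comes to 4.4 kcal/mol between the minima at the two ends of the path (a count from the complex of the reactants, not from the separated molecules), in electronic energy. The potential was trained to reproduce ωB97M-V/def2-TZVPD results. The numbers include one correction fitted to DFT on like steps: the energy of the saddle point was lowered by three tenths of a kcal/mol.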